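A: Here is our molecule: `c1(CN2CC(Nc3c2n[c:7]([C:2](=[O:9])[N:8]([CH2:3][CH2:1][CH3:4])[CH3:6])[n:5]c3N)=O)cccc(CN2CCCC2)c1`.

B: The source of the energies and structures is OrbMol v2 (a neural network potential). Walk it with me from the pyrrolidine end.

A: The pyrrolidine nitrogen holds a methylene, which leads to a benzene ring. A second methylene, meta to the first, leads from that ring to a ring nitrogen of a lactam.

B: That lactam ring has its own carbonyl and its own methylene, and it shares an edge with a pyrimidine ring bearing an amino group.

A: In the pyrimidine ring, C7 stands beside N5. C7 holds the carbonyl carbon C2, with O9 on it.

B: C2 is also bonded to N8, which carries the methyl carbon C6 and a propyl chain, running C3, then C1, then C4. The motion is a turn about the carbon-nitrogen bond of a tertiary amide.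

A: Which group faces O9 at each end of the turn?

B: In the starting form C3 stands on the side of O9, and in the final form C6 does.

A: And what route do the two groups on N8 take past the oxygen?

B: At the top of the barrier both groups on N8 lean toward O9, one on each face of the carbonyl plane. The torsion angle O9-C2-N8-C3 reads 62° at the top of the barrier, against about 0° in the starting form and about 170° in the final form. The dihedral angle O9-C2-N8-C6 moves from about 180° in the starting form to -71° at the top of the barrier and to about -5° in the final form.

A: What becomes of the bond itself, of N8 and of the carbonyl?

B: C2-N8 passes from 1.35 Å in the starting form to 1.42 Å at the top of the barrier and to 1.35 Å in the final form. The angle sum at N8 goes from 360° in the starting form to about 340° at the top of the barrier and to 360° in the final form. In the starting form C2-O9 is 1.22 Å, at the top of the barrier 1.20 Å, in the final form 1.22 Å.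

A: Do the neighbours on either side stay still?

B: A turn about C1-C3 comes with the motion. The dihedral angle C4-C1-C3-N8 is about 60° in the starting form, 99° at the top of the barrier and about 55° in the final form. The group joined through C2-C7 turns as well. The tilt about C2-C7, counted from flat, moves from about 80° through about 20° at the top of the barrier to about 75°.

A: The potential imitates ωB97M-V with def2-TZVPD. What does the turn cost on that footing?

B: Barriers start from the starting minimum, as gas-phase electronic energy. The path crosses a saddle point 20.9 kcal/mol above the start. The path was traced from one starting conformer.

A: And where does the path finish?

B: The step ends 1.2 kcal/mol above its start. That leaves a return barrier of 19.7 kcal/mol. Just one of the two paths over the top was followed.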